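`CC(=O)c1ccc([C:1]2=[C:6](C)[CH2:3][C:8](=[O:4])[CH2:5]2)cc1`

The reactant is a cyclic ketone whose carbonyl carbon C8 bears the oxygen O4 and whose ring double bond joins C1 to C6. A phenyl ring sits on C1 and carries an acetyl group para to that ring bond, while a methyl group sits on C6. Each end of the double bond is linked to C8 through one methylene carbon: C5 on the side of C1, C3 on the side of C6. The ring has five atoms, namely C1, C6, C3, C8 and C5. The step is drawn as `CC(=O)c1ccc([C:1]2=[C:6](C)[CH2:3][C:8](=[O:4])[CH2:5]2)cc1>>CC(=O)c1ccc([C:1]([C:6](C)=[CH2:3])=[CH2:5])cc1.[C-:8]#[O+:4]`. Across the arrow, C8 and O4 leave the ring as carbon monoxide, `[C-:8]#[O+:4]`, and the other four ring carbons stay joined as the open chain C3, C6, C1, C5 of the conjugated diene `[CH2:3]=[C:6](C)[C:1](=[CH2:5])c1ccc(C(C)=O)cc1`. Two bonds break, C3-C8 and C5-C8, and both of them end at the carbonyl carbon. C3 and C5 each keep their two hydrogens, so both are methylene carbons in the reactant and terminal methylene ends in the diene. C3-C6 rises to a double bond, and C1-C5 rises to a double bond as well. C6-C1 drops to a single bond, so the former ring double bond becomes the central link of the diene. C8-O4 rises to a triple bond. The aryl group stays on C1 and the methyl group stays on C6, and the acetyl carbonyl has no bond that changes in this step. How high is the barrier to this loss of carbon monoxide?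

No structure was relaxed in a solvent: each number there rests on single points at the gas-phase geometries and is set against the gas phase; energies are electronic, at B3LYP-D3(BJ)/def2-SVP, the barrier counted from the minimum at the reactant end of the path; 0.5 kcal/mol or less counts as about the same. For the step as drawn, the calculation finds a barrier of 56.0 kcal/mol in the gas phase. With the conductor-like model, acetonitrile raises the barrier by 2.5 kcal/mol; toluene raises it by 1.4 kcal/mol. With SMD, acetonitrile raises the barrier by 4.6 kcal/mol; toluene raises it by 3.6 kcal/mol. Between the conductor-like model and SMD the barrier differs most for toluene: by 2.2 kcal/mol, SMD's being the higher. By charge is meant the IAO charge. The labelled atoms are the ring carbons C1, C3, C5, C6 and C8 and the carbonyl oxygen O4, and at them C3-C8 and C5-C8 break, C3-C6 and C1-C5 gain double-bond character, C6-C1 drops to a single bond and C8-O4 rises to a triple bond. The labelled atoms bear 0.42 e less charge, whatever its sign, at the transition state than at the reactant end of the path. Take 100 steps computed alike whose labelled atoms bear over 0.10 e less charge, signs aside, at the transition state: acetonitrile in the conductor-like model lowers the barrier in 31 of them, leaves it about the same in 35 and raises it in 34; this step is among the 34 with the higher barrier; in SMD acetonitrile raises this step's barrier.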